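`N#C[c:5]1[cH:8][o:12][cH:11][cH:4]1>>N#C[C@H:5]([CH:8]=[O:12])[C:4]#[CH:11]` is the first reaction and `C[c:7]1[c:9](N)[n:2]o[cH:13]1>>C[C:7]1=[C:9](N)[N:2]2O[C@H:13]21` is the second reaction. Each turns a five-membered ring with an oxygen atom in it into an isomer of itself; nothing is added and nothing leaves.

The first reaction starts from `N#C[c:5]1[cH:8][o:12][cH:11][cH:4]1`. Its ring is made of O12, C8, C5, C4 and C11, with the oxygen atom O12 between the two carbon atoms C8 and C11. C5 bears a cyano group and has no hydrogen of its own. Its neighbour C4 bears the hydrogen H4, and C8 and C11 bear one hydrogen each. Three bonds are made or unmade as drawn. H4 moves from C4 to the adjacent C5: C4-H4 breaks and C5-H4 forms. On the other side of C4, O12-C11 breaks, and with that the ring is open. The remaining ring bonds are redrawn around these events. C11-C4 is drawn as a triple bond in the product, C8-O12 rises to a double bond, and C5-C8 drops to a single bond. The product `N#C[C@H:5]([CH:8]=[O:12])[C:4]#[CH:11]` is an open chain centred on C5. This atom now carries four different groups: H4, the untouched cyano group, a formyl group made of C8 and O12, and an ethynyl group made of C4 and C11. C5 is drawn as a stereocentre. The atoms whose bonds change are C5, H4, C4, C11, O12 and C8, and at the transition state they form a ring of six atoms. How high is the barrier to this hydrogen shift with ring opening, and what does each further kind of energy make of it?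

Each barrier is counted from the minimum at the reactant end of the path; all stand at ωB97M-V/def2-TZVP on geometries from B3LYP-D3(BJ)/def2-SVP in the gas phase. Zero-point and thermal terms come from the frequencies at B3LYP-D3(BJ)/def2-SVP, at 298.15 K. For the first reaction, in kcal/mol: 95.6 in electronic energy, 91.8 with zero-point energy, 91.8 as an enthalpy, 91.7 as a free energy (harmonic, 1 atm), 91.7 as a free energy (low modes after Grimme, 1 M).

The second reaction starts from `C[c:7]1[c:9](N)[n:2]o[cH:13]1`. This ring holds two heteroatoms side by side, the nitrogen atom N2 and an unlabelled oxygen atom; going on round the ring from the oxygen come C13, C7 and C9, and C9 is joined to N2 again. C9 bears an amino group, C7 a methyl group and C13 a hydrogen. One bond is made as drawn: C13-N2 forms across the ring, between the two atoms that are both already bonded to the ring oxygen. No bond is unmade. The new bond divides the five-membered ring into two fused rings: a three-membered ring of N2, the oxygen atom and C13, and a four-membered ring of N2, C9, C7 and C13. Within the four-membered ring C9-C7 rises to a double bond, while C7-C13 and C9-N2 each drop to a single bond. In the product `C[C:7]1=[C:9](N)[N:2]2O[C@H:13]21` the nitrogen atom N2 has three single bonds, and C13 is a stereocentre joined to its hydrogen, to N2, to the oxygen atom and to C7. The methyl and amino groups stay where they were, now at the two ends of the double bond. Every hydrogen keeps its place.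

For the second reaction, in kcal/mol: 93.0 in electronic energy, 89.5 with zero-point energy, 90.0 as an enthalpy, 88.8 as a free energy (harmonic, 1 atm), 89.0 as a free energy (low modes after Grimme, 1 M).

Read off the drawings, the two reactions are alike in several respects. Both begin with a five-membered ring that contains oxygen, both are isomerisations, and both create a stereocentre at a carbon atom that was part of the ring. They differ in what becomes of the ring: one drawing ends as an open chain with an aldehyde, a nitrile and a terminal alkyne, the other as a bicycle in which all the original ring bonds are still present. They also differ in their substituents and in the number of heteroatoms in the ring. On the points that this comparison looks at, one or more of the bonds that form or break in the first reaction end at a hydrogen atom, in the second reaction none does; both start from one molecule and end as one. What does the zero-point term do in each case? In the calculation, zero-point energy shifts the first reaction's barrier by -3.8 kcal/mol and the second's by -3.5 kcal/mol: the two steps are about the same. For the next step but one along the five kinds of energy, going from enthalpy to free energy (harmonic, 1 atm) moves the first reaction's barrier by -0.1 kcal/mol and the second reaction's by -1.2 kcal/mol: the first reaction's step is the higher by 1.1 kcal/mol. Where does each zero-point step stand among reactions of its own class? Among the 2,900 computed reactions from one molecule with a hydrogen among the atoms whose bonds form or break the zero-point step has a median of -3.7 kcal/mol and its first and last tenth at -5.5 kcal/mol and -2.6 kcal/mol: the first reaction's, -3.8 kcal/mol, lies between these two tenths. For the other class, -3.5 kcal/mol is the second reaction's zero-point step; the 4,051 computed reactions from one molecule with no hydrogen among the atoms whose bonds form or break have a median of -1.8 kcal/mol, with the first tenth at -3.3 kcal/mol and the last at -0.8 kcal/mol: it lies below the first. The fifth kind of energy also changes the standard state. A move of the standard state from 1 atm to 1 M changes neither free-energy barrier: one species goes in and one saddle point comes out in each reaction. Across the whole walk, the first reaction's barrier less the second's is +2.6 kcal/mol in electronic energy and +2.7 kcal/mol in free energy (low modes after Grimme, 1 M): the gap moves by less than 1.0 kcal/mol. Set against many such pairs, in 81 of 100 pairs of this kind the zero-point step is the lower where a hydrogen is among the atoms whose bonds form or break; in this pair the two steps are about the same.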